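`CC[C:2]#[N+:5][O-:8].C1CC1[C:3]#[CH:4]`

Draw the two reactions side by side and the eye goes straight to C3. With the cyclopropyl alkyne the step is `CC[C:2]#[N+:5][O-:8].C1CC1[C:3]#[CH:4]>>CC[c:2]1[n:5][o:8][cH:4][c:3]1C1CC1`, and with the methoxymethyl alkyne it is `CC[C:2]#[N+:5][O-:8].COC[C:3]#[CH:4]>>CC[c:2]1[n:5][o:8][cH:4][c:3]1COC`. Both start from the same nitrile oxide, `CC[C:2]#[N+:5][O-:8]`, which has an ethyl group on C2. In each alkyne the terminal carbon C4 carries a hydrogen, and the internal carbon C3 carries the group that varies. Two bonds form: C2-C3 and O8-C4. The product is an isoxazole, a ring of five atoms, with the ethyl group on C2 and the varied group on the neighbouring C3. The change sits directly on an atom that picks up a new bond. In the cyclopropyl alkyne a ring carbon is bound to C3, and that carbon carries two ring methylene groups. In the methoxymethyl alkyne a methylene is bound to C3, with the oxygen one atom out.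

The forecaster expected that branched ring carbon to push its two methylene groups toward the ethyl group on C2. It reasoned that the methoxymethyl group would rotate its oxygen and methyl away from the incoming nitrile oxide. The forecaster thought the oxygen would draw on the alkyne a little, and that a nitrile oxide would respond well to this. The forecaster concluded that the methoxymethyl member would have the lower barrier, and it guessed how wide the gap would be.

Unless something else is named, barriers are counted from the separated molecules and given in electronic energy, in the gas phase, at ωB97M-V/def2-TZVP//B3LYP-D3(BJ)/def2-SVP. On the order of the two members, the blind forecast that the methoxymethyl member would have the lower barrier holds: the barrier in electronic energy above the separated molecules at ωB97M-V/def2-TZVP//B3LYP-D3(BJ)/def2-SVP in the gas phase for the cyclopropyl member, 16.4 kcal/mol, is higher than that for the methoxymethyl member, 13.7 kcal/mol. The blind forecast of 1.5 kcal/mol for the gap by which the methoxymethyl member would lie below the other, both barriers taken in electronic energy above the separated molecules at ωB97M-V/def2-TZVP//B3LYP-D3(BJ)/def2-SVP in the gas phase, came out 1.2 kcal/mol too small, which counts as a hit. Side by side, the barrier in electronic energy above the separated molecules at ωB97M-V/def2-TZVP//B3LYP-D3(BJ)/def2-SVP in the gas phase of the cyclopropyl member lies 2.7 kcal/mol above that of the methoxymethyl member.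

Bond orders are Wiberg bond orders in the IAO basis, at B3LYP-D3(BJ)/def2-SVP. The group sits on C3, and the bond to ask about next is C2-C3, with O8-C4 as its partner in closing the ring. At the transition state of the methoxymethyl member, C2-C3 and O8-C4 are about equally far along, and at the transition state of the cyclopropyl member, C2-C3 and O8-C4 are about equally far along. Across the pair, the two members are about the same in the C2-C3 distance, the O8-C4 distance, the mean share of their change in bond order that the two forming bonds have made and the synchronicity, all at the transition state. As for the place on the path, the transition state is early in both members.

That leaves the isoxazole at the end of each path. The reaction energy in electronic energy between the separate, relaxed molecules of the two sides at ωB97M-V/def2-TZVP//B3LYP-D3(BJ)/def2-SVP in the gas phase for the cyclopropyl member, -82.1 kcal/mol, is higher than that for the methoxymethyl member, -84.5 kcal/mol. Last come the barriers once more: the barrier in electronic energy above the separated molecules at B3LYP-D3(BJ)/def2-SVP in the gas phase for the cyclopropyl member, 12.2 kcal/mol, is higher than that for the methoxymethyl member, 8.4 kcal/mol.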